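`c1ccc([N+:6](=[CH2:2])[O-:1])cc1.FC(F)[C:9]#[CH:4]>>FC(F)[C:9]1=[CH:4][O:1][N:6](c2ccccc2)[CH2:2]1`

`CC[N+:6](=[CH2:2])[O-:1].FC(F)[C:9]#[CH:4]>>CC[N:6]1[CH2:2][C:9](C(F)F)=[CH:4][O:1]1`

The two reactions drawn here belong to one class: read from left to right, each is a 1,3-dipolar cycloaddition of a nitrone to an alkyne.

Both reactions share the same alkyne and the same set of reacting atoms. The alkyne is terminal: C9 carries a difluoromethyl group and C4 carries a hydrogen. The partner in each case is a nitrone with a methylene end at C2, doubly bonded to the positively charged N6, which also bears the negatively charged O1. In the phenyl member and the ethyl member alike, two bonds form: C2-C9 joins the methylene carbon to the substituted alkyne carbon, and O1-C4 joins the oxygen to the terminal alkyne carbon. C2-N6 drops to a single bond, and C9-C4 goes from a triple to a double bond. No bond breaks outright as drawn. The one group that differs stands on N6: the phenyl member has a phenyl ring attached there through a ring carbon, the ethyl member an ethyl group attached through its methylene carbon. N6 forms no new bond, and it is directly bonded to C2 and O1, the two nitrone atoms that do. Each product is a neutral ring of five atoms, running C2, N6, O1, C4, C9, with a double bond between C9 and C4, the difluoromethyl group on C9 and the varied group on N6.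

The energies at both levels rest on the geometries optimised at B3LYP-D3(BJ)/def2-SVP; all barriers here are electronic energies in the gas phase; no lower barrier is named where the two lie within 1.0 kcal/mol; the two barriers have the same kind of zero: the separated molecules. At M06-2X/def2-TZVP the barrier is 7.5 kcal/mol for the phenyl member and 9.6 kcal/mol for the ethyl member; between the two lies a gap of 2.1 kcal/mol, the phenyl member being the lower. The barriers at ωB97M-V/def2-TZVP are 6.7 kcal/mol for the phenyl member and 9.1 kcal/mol for the ethyl member; the phenyl member's is the lower by 2.4 kcal/mol. Between M06-2X/def2-TZVP and ωB97M-V/def2-TZVP the two barriers move by -0.8 kcal/mol (the phenyl member) and -0.5 kcal/mol (the ethyl member); the gap, the ethyl member's barrier less the phenyl member's, goes from +2.1 kcal/mol to +2.4 kcal/mol: a move of 0.3 kcal/mol. Over 292 counted pairs, made of 296 reactions of this class, the same change of level moves a barrier by 1.2 kcal/mol in the median and a pair's gap by 0.2 kcal/mol, sizes without sign; eight of ten gaps move by 0.3 kcal/mol or less; of the 196 pairs whose gap is called at M06-2X/def2-TZVP, the order at ωB97M-V/def2-TZVP is the same in 182, the reverse in none and too close to call in 14; this pair is one of those counted. As for a further pair of this class, the gap at M06-2X/def2-TZVP carries over to ωB97M-V/def2-TZVP as it is, within 0.3 kcal/mol in eight cases of ten; a barrier by itself moves by 1.2 kcal/mol in the median, at least twice as far as a gap (0.2 kcal/mol); the 0.3 kcal/mol comes from the spread of the gaps' moves and says nothing of the error of either level. Here the gap moves by 0.3 kcal/mol, which is within the allowance of 0.3 kcal/mol; the phenyl member has the lower barrier at M06-2X/def2-TZVP and at ωB97M-V/def2-TZVP alike: the order holds.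

How often such an estimate holds was counted on some computed cases of the class; for further cases it may hold less often.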